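`CCC[C@@:8]1([N:2](C)C)[N:7]=[N:3]1`

A dimethylamino group and a propyl chain sit on C8, the ring carbon of the reactant. The step as drawn is `CCC[C@@:8]1([N:2](C)C)[N:7]=[N:3]1>>CCC[C:8][N:2](C)C.[N:7]#[N:3]`. The step drawn here, read from left to right, is a loss of dinitrogen from a diazirine to a carbene. The left side holds a single molecule, whose three-membered ring consists of one carbon and two nitrogen atoms. The right side holds two molecules, the carbene and dinitrogen. Of the nine non-hydrogen atoms of the reactant, seven belong to the carbene and two to dinitrogen. On the product side, C8-N7 and C8-N3 are gone, and each of these two nitrogen atoms has lost its one bond to carbon. The drawing shows no new bond between atoms that are unbonded on the left. N7-N3 is drawn double in the ring and triple in dinitrogen. C8 of the carbene is a divalent carbon, and no atom on either side is drawn with a formal charge.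

In this class one molecule becomes two; both reaction energies are differences between the separate, relaxed molecules of the two sides, product side less reactant side; energies, geometries and harmonic frequencies alike come from B3LYP-D3(BJ)/def2-SVP, gas phase; free energies are for ideal gases at 298.15 K, each species at 1 atm. This step's reaction energy is -14.1 kcal/mol in electronic energy and -27.7 kcal/mol in free energy: a correction of -13.6 kcal/mol. The entropy term alone comes to -11.6 kcal/mol: two molecules move and turn freely where one did, and what was vibration is now free motion; the rest of the correction, -2.0 kcal/mol, is zero-point energy and thermal enthalpy. Across all classes, over 8,144 computed steps in which one molecule becomes two (none larger than 24 non-hydrogen atoms), the middle one of the corrections is -15.1 kcal/mol; four in five stay between -17.1 kcal/mol and -13.3 kcal/mol; a step of an unknown class can go by this: take 15.1 kcal/mol off its electronic reaction energy, give or take 2.0 kcal/mol. The margin is too narrow for some kinds of splitting, though, which take off about 18 kcal/mol. -14.3 kcal/mol is the median correction of 107 counted steps of this one class; four in five of them lie from -14.8 kcal/mol to -12.9 kcal/mol; this step's own correction lies inside that range. On a further step of the class the estimate of the reaction energy in free energy is its electronic reaction energy less 14.3 kcal/mol, give or take 1.4 kcal/mol, that range's farthest reach from its median; such a margin covers the correction alone and says nothing of how accurate either reaction energy is. On this step, by the count of molecules alone, -14.1 kcal/mol less 15.1 kcal/mol gives -29.2 kcal/mol, 1.5 kcal/mol from the computed -27.7 kcal/mol: inside the count's margin of 2.0 kcal/mol. With the class's median instead, -14.1 kcal/mol less 14.3 kcal/mol makes -28.4 kcal/mol, 0.7 kcal/mol away from the computed -27.7 kcal/mol, inside the class's margin of 1.4 kcal/mol; on this step the class's rule is the closer of the two. On the same geometries the more reliable ωB97M-V/def2-TZVP gives this step an electronic reaction energy of -20.4 kcal/mol.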